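`C[C@@:9]1(C2CCCC2)[CH2:1][CH:6]=[N:3]1>>C/[C:9](C1CCCC1)=[N:3]\[CH:6]=[CH2:1]`

`CC(=O)O[C@:9]1(C)[CH2:1][CH:6]=[N:3]1>>CC(=O)O/[C:9](C)=[N:3]/[CH:6]=[CH2:1]`

Read from left to right, both reactions drawn here are of one class: each is a four-electron ring opening of a 1-azetine.

Same core in the cyclopentyl member and the acetoxy member: each starts from a four-membered ring of one nitrogen and three carbons, with a carbon-nitrogen double bond inside the ring. Going round it: N3 is double-bonded to C6, C6 carries one hydrogen and is bonded to the methylene carbon C1, C1 is bonded to C9, and C9 closes the ring to N3. C9 carries a methyl group in both members. Bond changes, as drawn, for both: C1-C9 breaks and the ring opens. No new pair of atoms gets joined. C1-C6 rises to a double bond, N3-C9 rises to a double bond, and C6-N3 drops to a single bond.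

The one group that differs sits on C9, directly on a reacting atom. In the cyclopentyl member it is a cyclopentyl ring, attached through a ring carbon. In the acetoxy member it is an acetoxy group, attached through its single-bonded oxygen. Both products are open chains: a vinyl group made of C1 and C6 on N3, and N3 double-bonded to C9, which keeps its methyl group and its varied group.

The numbers compared are electronic energies at B3LYP-D3(BJ)/def2-SVP; at 1.0 kcal/mol or less a gap counts as too close to call; both members' barriers are counted from the reactant at its lowest located minimum; the geometries come from the gas phase for both media. For the cyclopentyl member the barrier in the gas phase is 34.0 kcal/mol, for the acetoxy member it is 28.8 kcal/mol; the gap is 5.2 kcal/mol, and the lower barrier is the acetoxy member's. In a conductor-like polarizable continuum model of acetonitrile the barrier is 34.0 kcal/mol for the cyclopentyl member and 30.1 kcal/mol for the acetoxy member; the gap is 3.9 kcal/mol, and the lower barrier is the acetoxy member's. The cyclopentyl member's barrier moves by 0.0 kcal/mol from the gas phase to the conductor-like model of acetonitrile, the acetoxy member's by +1.3 kcal/mol; the gap between the two, counted as the acetoxy member's barrier less the cyclopentyl member's, changes from -5.2 kcal/mol to -3.9 kcal/mol, by 1.3 kcal/mol. Taking the counted pairs of the class together, 399 pairs of 336 reactions, by size, the median move is 0.4 kcal/mol for a barrier and 0.4 kcal/mol for a gap, and eight gaps of ten move by 0.9 kcal/mol or less; 266 of the pairs have a gap that is called in the gas phase: in the conductor-like model of acetonitrile the order is kept in 248 of these, turned round in none and too close to call in 18; this pair is one of those counted. Where a further pair of the class comes in, the estimate of the gap in the conductor-like model of acetonitrile is the gap in the gas phase, to within 0.9 kcal/mol in eight cases of ten; a single barrier moves no further here than a gap: 0.4 kcal/mol in the median against 0.4 kcal/mol; what is counted is how the change of medium carries through a pair, not the error of the continuum model. With 1.3 kcal/mol, the move of this pair's gap lies beyond the 0.9 kcal/mol that eight of ten keep; the order of the two holds, with the acetoxy member the lower in the gas phase as in the conductor-like model of acetonitrile.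

How often such an estimate holds was counted on some computed cases of the class; for further cases it may hold less often.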